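`C[C:3](=[S:1])[O:6][c:4]1cccc(-c2cccc(C#N)c2)c1`

C4-S1 forms and C4-O6 breaks in the reaction `C[C:3](=[S:1])[O:6][c:4]1cccc(-c2cccc(C#N)c2)c1>>C[C:3]([S:1][c:4]1cccc(-c2cccc(C#N)c2)c1)=[O:6]`. As drawn, from left to right, this step is a 1,3 shift of an aryl group from oxygen to sulfur in O-aryl thiono compounds.

Read atom by atom, the drawing is compact. C4 is a carbon of a six-membered ring, and that ring carries, meta to C4, a second six-membered ring, which in turn bears a cyano group. On the left, C4 is bonded to O6, O6 to C3, and C3 carries a methyl group and a double bond to S1. On the right, C4 is bonded to S1, S1 to C3, and C3 carries the same methyl group and a double bond to O6. C3 therefore stays bonded to both O6 and S1 on each side of the arrow; what changes place is the ring carbon C4, which moves from one end of the O6-C3-S1 unit to the other. The methyl group and the cyano group stand outside the labelled atoms. The drawing also demands a change inside that unit: O6-C3 rises to a double bond and C3-S1 drops to a single bond.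

Bonds will be graded by number in what comes next, and the bond orders are of Wiberg's kind, in the IAO basis and the charges are IAO charges. Three matters stay open in the drawing: where along the path the transition state stands, how high it lies, and how far the two bonds at C4 have changed there. As for the energies, unless the sentence names something else, read every energy as electronic energy at B3LYP-D3(BJ)/def2-SVP in the gas phase and every barrier as measured from the minimum at the reactant end of the path.

Attention goes to C4, the atom that carries both bonds: 4% of the way along the stretch of the path in which the bonds change, the electronic energy at B3LYP-D3(BJ)/def2-SVP in the gas phase lies 16.4 kcal/mol above the minimum at the reactant end of the path; C4-S1 measures 2.59 Å (bond order 0.07), C4-O6 measures 1.46 Å (0.90).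

Where along this stretch does the transition state stand? The transition state comes at 50% of the stretch of the path in which the bonds change. How high does it lie? Its height comes out as a barrier of 41.8 kcal/mol at B3LYP-D3(BJ)/def2-SVP in the gas phase, in electronic energy, above the minimum at the reactant end of the path, with a barrier of 43.4 kcal/mol at ωB97M-V/def2-TZVP//B3LYP-D3(BJ)/def2-SVP in the gas phase, in electronic energy, above the minimum at the reactant end of the path beside it. How far have the two bonds at C4 changed at that saddle point? The two forming and breaking bonds have made 54% of their change in bond order at the transition state, on average: by that measure (under 40% early, over 60% late) it is central; where it lies on the way, in per cent of the stretch, is another measure. Along the path the bonds change in one stage.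

C4 is again the atom to watch, now with S1 as its partner in the ring's new link: 96% of the way along the stretch of the path in which the bonds change, the electronic energy at B3LYP-D3(BJ)/def2-SVP in the gas phase lies 15.2 kcal/mol above the minimum at the reactant end of the path; C4-S1 measures 1.98 Å (bond order 0.94), C4-O6 measures 2.27 Å (0.04). The path goes on beyond the point at 96% of that stretch: the energy there is still 25.7 kcal/mol above the minimum at the product end of the path. The calculation closes the step with a -10.5 kcal/mol reaction energy at B3LYP-D3(BJ)/def2-SVP in the gas phase, in electronic energy, between the minima at the two ends of the path.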